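Question: for the step `[H]/[N:1]=[C:7](\N)C[NH:6][CH2:4][OH:10]>>N[CH:7](C[NH:6][CH:4]=[O:10])[NH2:1]`, what does a forecast from the structures alone say about the barrier, the look of the transition state and two of its bond lengths, and what does the calculation return for each?

The forecaster could see the reactant `[H]/[N:1]=[C:7](\N)C[NH:6][CH2:4][OH:10]`, the product `N[CH:7]([NH2:1])C[NH:6][CH:4]=[O:10]`, the list of bonds that change, the level of theory and the medium. It could see no energy, no length and no bond order. The drawing shows this much. H4 sits on C4 in the reactant and on C7 in the product. H10 sits on O10 in the reactant and on N1 in the product. C4-H4 breaks and O10-H10 breaks, while C7-H4 forms and N1-H10 forms. The carbon-oxygen bond C4-O10 rises to a double bond, and C7-N1 drops to a single bond.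

The forecaster pictured H4 leaving C4 like a hydride and H10 moving as a proton. It reasoned that the two transfers would feed each other. A stretching of the bond from C4 to H4 should make the hydroxyl proton more acidic, and a protonated N1 should make C7 pull harder on the hydride. The forecaster thought that two things would push the barrier up. In the forecaster's view C7 would be a poor hydride acceptor, since two nitrogen atoms flank it. The forecaster judged that a neutral hemiaminal carbon would activate its bond to hydrogen only weakly. The forecaster expected the cost of breaking that bond to keep the transition state near the middle of the path. It guessed lengths for C4-H4 and for N1-H10 at that point from the same reasoning.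

Now the calculation, beginning with geometry. At the saddle point the reacting atoms form a ring of six atoms, and the structure has a single imaginary frequency of 974i cm-1. The hydride side starts from a C4-H4 distance of 1.11 Å at the reactant end of the path, and the optimised saddle point has a C4-H4 distance of 1.31 Å at the transition state. The forecast of 1.35 Å for C4-H4 is 0.04 Å longer than the calculated value and counts as a hit. On the acceptor carbon there is a C7-H4 distance of 1.61 Å. The proton side shows an O10-H10 distance of 1.58 Å and an N1-H10 distance of 1.08 Å. On this second length, the forecast of 1.25 Å for N1-H10 is 0.17 Å longer than the calculated value.

How far have the bonds come? For what comes next, the bond orders are of Wiberg's kind, in the IAO basis and the charges are IAO charges, at B3LYP-D3(BJ)/def2-SVP. On the proton side, O10-H10 has made 81% of its change in bond order at the transition state, and N1-H10 has made 79% of its change in bond order. On the hydride side, C4-H4 has made 39% of its change in bond order, and C7-H4 has made 33% of its change in bond order. Over all four, the four forming and breaking bonds have made 58% of their change in bond order on average. As to the place of the saddle point on the path, the blind forecast that the transition state would be central holds: the transition state is central.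

The energy is left. By convention, the level is ωB97M-V/def2-TZVP//B3LYP-D3(BJ)/def2-SVP in the gas phase and the energies are given in electronic energy, unless something else is named; a barrier is counted from the minimum at the reactant end of the path. The products are reached with a -14.8 kcal/mol reaction energy in electronic energy between the minima at the two ends of the path at ωB97M-V/def2-TZVP//B3LYP-D3(BJ)/def2-SVP in the gas phase. The climb to the saddle point comes out as a barrier of 43.3 kcal/mol in electronic energy above the minimum at the reactant end of the path at ωB97M-V/def2-TZVP//B3LYP-D3(BJ)/def2-SVP in the gas phase. The blind forecast of 38.0 kcal/mol for the barrier in electronic energy above the minimum at the reactant end of the path at ωB97M-V/def2-TZVP//B3LYP-D3(BJ)/def2-SVP in the gas phase lies 5.3 kcal/mol under the calculated value.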